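`C=CC[N:1]=[N+:6]=[N-:8].NC(=O)[CH:7]=[CH2:3]>>C=CC[N:1]1[N:6]=[N:8][C@@H:7](C(N)=O)[CH2:3]1`

`C[N:1]=[N+:6]=[N-:8].NC(=O)[CH:7]=[CH2:3]>>C[N:1]1[N:6]=[N:8][C@H:7](C(N)=O)[CH2:3]1`

Each of the two reactions drawn here, read from left to right, is a 1,3-dipolar cycloaddition of an azide to an alkene.

In both members the alkene is acrylamide, in which C7 carries the amide group and a hydrogen and is double-bonded to the terminal methylene carbon C3. In both members the other molecule is an organic azide, a chain of three nitrogens, N1, N6 and N8, drawn with a positive charge on N6 and a negative charge on N8. Two bonds form in each reaction: N1-C3 forms between the substituted azide nitrogen and the methylene end of the alkene, and N8-C7 forms between the terminal azide nitrogen and the amide-bearing carbon. C3-C7 drops to a single bond, and N1-N6 drops to a single bond. N6-N8 is drawn double on both sides of the arrow. No bond is drawn as breaking outright. The one group that differs sits on N1, an atom of the new bond N1-C3: the allyl member has an allyl group there, attached through its methylene carbon, and the methyl member has a methyl group. The carbon-carbon double bond of the allyl group is drawn unchanged. Each product is a five-membered ring of N1, N6, N8, C7 and C3, a triazoline with the amide group on C7.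

Gaps of 1.0 kcal/mol or less are left uncalled; the two barriers have one kind of zero: the separated molecules; the numbers compared are electronic energies at B3LYP-D3(BJ)/def2-SVP; the geometries come from the gas phase for both media. The allyl member's barrier stands at 6.6 kcal/mol and the methyl member's at 9.0 kcal/mol in the gas phase; between the two lies a gap of 2.4 kcal/mol, the allyl member being the lower. The allyl member comes to a barrier of 8.1 kcal/mol in a conductor-like polarizable continuum model of toluene, the methyl member to one of 10.4 kcal/mol, a gap of 2.3 kcal/mol with the allyl member as the lower. Between the gas phase and the conductor-like model of toluene the two barriers move by +1.5 kcal/mol (the allyl member) and +1.4 kcal/mol (the methyl member); the gap, the methyl member's barrier less the allyl member's, goes from +2.4 kcal/mol to +2.3 kcal/mol: a move of 0.1 kcal/mol. With 490 pairs of 505 reactions of this class counted, the median size of a barrier's move is 0.8 kcal/mol, that of a gap's move 0.3 kcal/mol; 0.6 kcal/mol or less holds for eight of ten gaps; where the gap is called in the gas phase, in 278 pairs, the order holds in the conductor-like model of toluene in 253, turns in none and is too close to call in 25; the count holds this pair too. Should a further pair of this class come up, take the gap in the gas phase as the estimate of the gap in the conductor-like model of toluene, usually to within 0.6 kcal/mol; a barrier by itself moves by 0.8 kcal/mol in the median, at least twice as far as a gap (0.3 kcal/mol); how true the continuum model is lies outside these numbers. Worked on this pair: a move of 0.1 kcal/mol, within the 0.6 kcal/mol that eight of ten keep; the order of the two holds, with the allyl member the lower in the gas phase as in the conductor-like model of toluene.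

How often such an estimate holds was counted on some computed cases of the class; for further cases it may hold less often.

With the geometries unchanged, a better level, ωB97M-V/def2-TZVP, gives gas-phase barriers of 13.8 kcal/mol for the allyl member and 14.2 kcal/mol for the methyl member. By those values the two barriers are too close to rank. In toluene, by the same solvent shifts as above, they become 15.3 kcal/mol for the allyl member and 15.6 kcal/mol for the methyl member, so there the two barriers are too close to rank.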